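In `CC(C)(C)O[C:4]1=[CH:5][C:7](=O)[C@@H:8]1C` a tert-butoxy group is attached through its oxygen to the ring carbon C4, and C4 carries a double bond to C5, which bears one hydrogen. On the other side of C4 lies C8, the stereocentre of the molecule, with a methyl group and one hydrogen. C7 is the carbonyl carbon, joined by single bonds to C5 and C8, and these four atoms make up a four-membered ring of carbon atoms. The reactant is a cyclic ketone whose ring double bond carries an ether oxygen. C7-C8 breaks, and the ring opens to the chain `CC(C)(C)O/[C:4](=[CH:8]/C)[CH:5]=[C:7]=O`. In the same step C4-C8 rises to a double bond, C5-C4 drops to a single bond and C7-C5 rises to a double bond. New in the product are a ketene unit, made up of C5, C7 and the carbonyl oxygen, and an alkene end at C8. Of this reaction's class 40 reactions are computed by us and summarised on a card (the numbers of one class's reactions, counted together); each is, as drawn, an electrocyclic ring opening of a cyclobutenone to a vinylketene; they all start from a 4-methylcyclobutenone with a group at position 3; for each the path counted is the one that forms the new stereogenic double bond in the (E) form. Energies are electronic energies at ωB97M-V/def2-TZVP//B3LYP-D3(BJ)/def2-SVP in the gas phase; a barrier counts from the minimum at the reactant end of the path. From 28.8 kcal/mol to 32.1 kcal/mol run the middle eight tenths of the card's barriers; the median of all is 31.4 kcal/mol. Tried on its own members, each left out in turn, the median of the others misses the calculated barrier by 1.0 kcal/mol on the mean; 78% of these estimates lie within two kcal/mol. This reaction's own estimate, made without it, is 31.4 kcal/mol. Computed for this reaction itself, the barrier is 31.8 kcal/mol. Among the card's barriers this one lies inside the span that holds eight of ten. At 0.4 kcal/mol too low, the estimate's miss is smaller than the card's mean error of 1.0 kcal/mol. At the saddle point, in eight of ten of the card's reactions C7-C8 measures between 2.09 Å and 2.14 Å; the card's estimate is 2.11 Å, the calculated length 2.16 Å.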